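In `c1cncc([C:6]2([N+:8](=[O:2])[O-:3])CCC[CH2:7]2)c1>>[O:2]=[N:8][OH:3].c1cncc([C:6]2=[CH:7]CCC2)c1`, the ring carbon C6 bears the nitro group through N8 as well as a pyridine ring, and the neighbouring ring carbon C7 is a methylene carbon with H7 as one of its two hydrogens. As drawn, from left to right, this step is a five-centre loss of nitrous acid from a nitroalkane. The reactant is a cyclopentane, with both substituents on one carbon of its five-membered carbocycle. The pyridine ring is joined through the carbon next but one to its nitrogen, and C6 bears no hydrogen. In the nitro group, N8 carries a formal positive charge, with a double bond to O2 and a single bond to O3, which carries a formal negative charge. The five centres of the step are O3, N8, C6, C7 and H7. The H7-C7 bond breaks, the H7-O3 bond forms, and the C6-N8 bond breaks. C7-C6 rises to a double bond, so the carbocycle of the product is a cyclopentene with the pyridine ring on C6 and one hydrogen on C7. The other product is neutral nitrous acid, in which N8 bears O2 by a double bond and the uncharged O3 bears the former H7. Barriers from the reactant at its lowest located minimum, in electronic energy, in the gas phase, on geometries optimised at B3LYP-D3(BJ)/def2-SVP. 36.8 kcal/mol at B3LYP-D3(BJ)/def2-SVP, 34.3 kcal/mol at B3LYP-D3(BJ)/def2-TZVP: this step's barrier moves by -2.5 kcal/mol between the two. In its class the 94 steps computed alike have a median move of -1.6 kcal/mol; eight of ten of those steps lie between -2.5 kcal/mol and -0.7 kcal/mol: this step lies at the lower edge of that span. For a next step computed alike expect the barrier at B3LYP-D3(BJ)/def2-TZVP within 0.9 kcal/mol of its barrier at B3LYP-D3(BJ)/def2-SVP plus the class's median: the sum lay that near in eight of ten or more of the steps counted. By themselves this step's two barriers differ by 2.5 kcal/mol; the sum with the median is 35.2 kcal/mol, 0.9 kcal/mol the distance left: within the allowance. The 94 steps counted do not include this step.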